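`COC(=O)[c:13]1[c:7]([O:10][CH2:5][CH:4]=[CH2:8])[cH:9][cH:2][cH:12][cH:1]1`

C13 carries the ester group. C7 sits right next to it on the six-membered ring and carries O10. From O10 runs an allyl chain: C5, then C4, then the terminal C8. Here is the step as drawn: `COC(=O)[c:13]1[c:7]([O:10][CH2:5][CH:4]=[CH2:8])[cH:9][cH:2][cH:12][cH:1]1>>COC(=O)[C@@:13]1([CH2:8][CH:4]=[CH2:5])[C:7](=[O:10])[CH:9]=[CH:2][CH:12]=[CH:1]1`. The step drawn here, read from left to right, is a Claisen-type [3,3]-sigmatropic rearrangement of an allyl vinyl or allyl aryl ether, sulfide or amine.

I commit to the bonds. C13-C8 forms. O10-C5 breaks. C7-O10 rises to a double bond. C5-C4 rises to a double bond. C4-C8 drops to a single bond. C13 ends up quaternary, holding the ester group and the allyl group. The six-membered ring is no longer aromatic in the product. The transition state here is a boat, with C13, C7, O10, C5, C4 and C8 in its ring.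

What height would one expect? The forecaster reasoned that a boat array should be costly. It reasoned that the aromatic ring must begin to give way at the saddle point, and that a new quaternary centre at C13 would add to the barrier. The forecaster thought the ester group would do little for the electron flow from the ring onto the oxygen.

And the end point? The forecaster reasoned that the broken carbon-oxygen bond and the lost aromatic ring should be offset by the new carbon-carbon bond and the carbonyl. It expected the ester's lost conjugation and the quaternary centre to push the product up a little. It concluded that the step would be close to thermoneutral and slightly downhill.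

Now I need an energy. What follows is electronic energy at ωB97M-V/def2-TZVP on geometries from B3LYP-D3(BJ)/def2-SVP in the gas phase wherever nothing else is named, with each barrier counted from the reactant at its lowest located minimum. The calculation finds a barrier of 44.6 kcal/mol in electronic energy above the reactant at its lowest located minimum at ωB97M-V/def2-TZVP//B3LYP-D3(BJ)/def2-SVP in the gas phase. The blind forecast of 37.0 kcal/mol for the barrier in electronic energy above the reactant at its lowest located minimum at ωB97M-V/def2-TZVP//B3LYP-D3(BJ)/def2-SVP in the gas phase was 7.6 kcal/mol too low.

I move the zero of the count. That gives a barrier of 42.6 kcal/mol in electronic energy above the minimum at the reactant end of the path at ωB97M-V/def2-TZVP//B3LYP-D3(BJ)/def2-SVP in the gas phase.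

Next comes the level of theory. Keeping the structures of the saddle point and of the minima on both sides as B3LYP-D3(BJ)/def2-SVP gave them, the barrier in electronic energy above the reactant at its lowest located minimum in the gas phase is 38.0 kcal/mol at B3LYP-D3(BJ)/def2-SVP, 46.3 kcal/mol at M06-2X/def2-TZVP, 42.7 kcal/mol at ωB97X-D/6-311+G(d,p) and 44.6 kcal/mol at ωB97M-V/def2-TZVP. I take the shifts one at a time. Set against B3LYP-D3(BJ)/def2-SVP, M06-2X/def2-TZVP//B3LYP-D3(BJ)/def2-SVP raises the barrier, counted from the reactant at its lowest located minimum, by 8.3 kcal/mol, both in electronic energy in the gas phase; set against B3LYP-D3(BJ)/def2-SVP, ωB97X-D/6-311+G(d,p)//B3LYP-D3(BJ)/def2-SVP raises the barrier, counted from the reactant at its lowest located minimum, by 4.7 kcal/mol, both in electronic energy in the gas phase.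

A surrounding medium comes last, in two continuum models. Going from the gas phase to a conductor-like polarizable continuum model of acetonitrile at B3LYP-D3(BJ)/def2-SVP, in electronic energy, lowers the barrier, counted from the reactant at its lowest located minimum, by 1.7 kcal/mol; going from the gas phase to the SMD (solvation model based on density) continuum model of acetonitrile at B3LYP-D3(BJ)/def2-SVP, in electronic energy, lowers the barrier, counted from the reactant at its lowest located minimum, by 1.1 kcal/mol. I try a second medium the same way. Going from the gas phase to a conductor-like polarizable continuum model of toluene at B3LYP-D3(BJ)/def2-SVP, in electronic energy, moves the barrier, counted from the reactant at its lowest located minimum, by 1.0 kcal/mol, which counts as about the same; going from the gas phase to the SMD (solvation model based on density) continuum model of toluene at B3LYP-D3(BJ)/def2-SVP, in electronic energy, moves the barrier, counted from the reactant at its lowest located minimum, by 0.6 kcal/mol, which counts as about the same.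

Now I go to where the step leads. The step carries a 10.5 kcal/mol reaction energy in electronic energy between the minima at the two ends of the path at ωB97M-V/def2-TZVP//B3LYP-D3(BJ)/def2-SVP in the gas phase. The calculation adds a 12.8 kcal/mol reaction energy in electronic energy between the minima at the two ends of the path at B3LYP-D3(BJ)/def2-SVP in the gas phase. It also has a 10.9 kcal/mol reaction energy in electronic energy between the separate, relaxed molecules of the two sides at ωB97M-V/def2-TZVP//B3LYP-D3(BJ)/def2-SVP in the gas phase. The blind forecast of -2.0 kcal/mol for the reaction energy in electronic energy between the separate, relaxed molecules of the two sides at ωB97M-V/def2-TZVP//B3LYP-D3(BJ)/def2-SVP in the gas phase was 12.9 kcal/mol too low.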